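In `C1CC1[NH2+:8][BH3-:3].C/[N:9]=[CH:6]/C1CC1>>C1CC1[NH:8][BH2:3].C[NH:9][CH2:6]C1CC1` the bonds to be made are H8-N9 and H3-C6, and the bonds to be broken are H8-N8 and B3-H3. The step drawn here, read from left to right, is a transfer of two hydrogens from an amine borane to an imine. The amine borane `[BH3-:3][NH2+:8]C1CC1` has its nitrogen, N8, bonded to boron: N8 bears a cyclopropyl group, the hydrogen H8, another hydrogen and B3, and B3 bears three hydrogens, H3 among them. As drawn, N8 carries a formal plus charge and B3 a formal minus charge. The imine `C/[N:9]=[CH:6]/C1CC1` has a double bond between C6 and N9; N9 bears a methyl group, and C6 bears a cyclopropyl group and one hydrogen. H8 goes from N8 to the imine nitrogen N9, and H3 goes from B3 to the imine carbon C6. C6-N9 drops to a single bond. On the product side, `[BH2:3][NH:8]C1CC1` has one hydrogen on N8 and two on B3, and both atoms are neutral as drawn, while the amine `C[NH:9][CH2:6]C1CC1` has H8 as a new hydrogen on N9 and H3 as a new hydrogen on C6. The geometries come from B3LYP-D3(BJ)/def2-SVP; the barriers, electronic energies in the gas phase, count from the separated molecules. From B3LYP-D3(BJ)/def2-SVP to ωB97M-V/def2-TZVP this step's barrier goes from 7.0 kcal/mol to 14.2 kcal/mol: by +7.2 kcal/mol. Its class, 122 steps computed alike, has a median of +7.8 kcal/mol for that change, with eight of ten from +6.9 kcal/mol to +8.8 kcal/mol: this step lies inside that span. The ωB97M-V/def2-TZVP barrier of a next step computed alike is estimated from its B3LYP-D3(BJ)/def2-SVP barrier by adding the class's median, and 1.0 kcal/mol is the allowance: eight of ten or more of the counted steps lay inside. If nothing is added, this step's barrier at B3LYP-D3(BJ)/def2-SVP is 7.2 kcal/mol off the one at ωB97M-V/def2-TZVP; with the median added the sum reads 14.8 kcal/mol and misses by 0.6 kcal/mol: within the allowance. The 122 steps counted include this step.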